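`C/[C-:1]=[O+:5]/[C:6](N)=O.[H][H]`

Four bonds carry this reaction as drawn: C1-Ha forms, C6-Hb forms, Ha-Hb breaks, and O5-C6 breaks. The whole change is `C/[C-:1]=[O+:5]/[C:6](N)=O.[H][H]>>C[CH:1]=[O:5].N[CH:6]=O`.

What do the structures show? In `C/[C-:1]=[O+:5]/[C:6](N)=O` the carbon C1 bears a methyl group and a formal negative charge, and it is joined by a double bond to O5, which bears a formal positive charge. O5 is in turn bonded to C6, the carbon of a carbamoyl group with its own carbonyl oxygen and an amino group. The other partner is `[H][H]`, two hydrogen atoms and one bond.

Where do the atoms end up? Ha goes to C1 and gives `C[CH:1]=[O:5]`, which keeps O5. Hb goes to C6 and gives `N[CH:6]=O`. One molecule is split at O5-C6, and each fragment takes one hydrogen atom.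

What does the reacting arrangement look like? The atoms C1, O5, C6, Hb and Ha are linked in turn by bonds that exist or are being made, so they close a ring of five atoms at the transition state.

Several things are open. Do the four bonds change in one go or in separate stages? Where on the path does the transition state lie? How high is it?

Two conventions come in at this place. For the energies, barriers are counted from the complex of the two partners; unless something else is named they are given in electronic energy, in the gas phase, at B3LYP-D3(BJ)/def2-SVP. For the bonds, by bond order is meant the Wiberg bond order in the IAO basis.

Where do the atoms stand near the reactant end of the path? The things to look at are the distances from the two hydrogen atoms to their carbon atoms and the state of the link between O5 and C6. The calculation gives this: 2% into the stretch of the path in which the bonds change, the electronic energy at B3LYP-D3(BJ)/def2-SVP in the gas phase stands at 14.4 kcal/mol above the complex of the two partners; C1-Ha is 2.03 Å long (bond order 0.08), C6-Hb is 2.45 Å long (0.01), Ha-Hb is 0.78 Å long (0.90), O5-C6 is 1.51 Å long (0.78).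

Is there one stage or several? According to the calculation, along the path the bonds change in one stage.

Where is the top? The calculation finds that the transition state lies at 38% of the stretch of the path in which the bonds change, and judged by how far the bond changes have come, the transition state is early.

How do the bonds compare at that top? For the hydrogen atom that goes to C1, at the transition state, Ha-Hb and C1-Ha are about equally far along. For the link that splits the molecule, C1-Ha and O5-C6 are about equally far along at the transition state.

What does the molecule look like beyond the top? The same four bonds are the ones to follow, now with Ha and Hb each placed between an old partner and a new one. In the calculation, 51% into the stretch of the path in which the bonds change, the electronic energy at B3LYP-D3(BJ)/def2-SVP in the gas phase stands at 21.7 kcal/mol above the complex of the two partners; C1-Ha is 1.41 Å long (bond order 0.54), C6-Hb is 1.57 Å long (0.42), Ha-Hb is 1.04 Å long (0.35), O5-C6 is 1.72 Å long (0.45).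

How high is the top? On the path itself the calculation gives a 26.2 kcal/mol barrier in electronic energy above the complex of the two partners at B3LYP-D3(BJ)/def2-SVP in the gas phase. On the same geometries the calculation also gives a 32.4 kcal/mol barrier in electronic energy above the complex of the two partners at ωB97M-V/def2-TZVP//B3LYP-D3(BJ)/def2-SVP in the gas phase.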